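For the step `[N-:9]=[N+:6]=[O:4].Clc1ccc(C[C:7]#[CH:1])cc1>>Clc1ccc(C[c:7]2[n:9][n:6][o:4][cH:1]2)cc1`, which bonds change, what is its barrier in two kinds of calculation, where does it stand among its class, and what is to be allowed for on a next step of that class?

As drawn, from left to right, this step is a 1,3-dipolar cycloaddition of nitrous oxide to an alkyne.

Two bonds have to be made, O4-C1 and N9-C7, and none has to be broken. Nitrous oxide, `[N-:9]=[N+:6]=[O:4]`, is a chain of three atoms: O4 is double-bonded to the central N6, which bears the formal positive charge, and N6 is double-bonded to N9, which bears the formal negative charge. The alkyne, `[CH:1]#[C:7]Cc1ccc(Cl)cc1`, has its triple bond between C1 and C7. C1 is the terminal carbon and bears one hydrogen. C7 bears a methylene group, which links it to a benzene ring with chlorine in the para position. The product, `Clc1ccc(C[c:7]2[cH:1][o:4][n:6][n:9]2)cc1`, has a new five-membered ring, closed by the two new bonds. In it C1 bears O4 and its hydrogen, C7 bears N9 and the methylene group, and the formal charges are gone.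

Geometries from B3LYP-D3(BJ)/def2-SVP; on them electronic energies in the gas phase, barriers from the separated molecules. This step's barrier is 23.6 kcal/mol at B3LYP-D3(BJ)/def2-SVP and 26.5 kcal/mol at B3LYP-D3(BJ)/def2-TZVP: it moves by +2.9 kcal/mol. Computed alike, 119 steps of its class show a median move of +3.2 kcal/mol; between +2.9 kcal/mol and +3.5 kcal/mol fall eight of ten moves: this step lies at the lower edge of that span. The B3LYP-D3(BJ)/def2-TZVP barrier of a next step computed alike is estimated from its B3LYP-D3(BJ)/def2-SVP barrier by adding the class's median, and 0.3 kcal/mol is the allowance: for eight of ten or more of the counted steps the allowance was enough. Left as they are, this step's two barriers are 2.9 kcal/mol apart; the sum with the median, 26.8 kcal/mol, is 0.3 kcal/mol off, within the allowance. This step is one of the 119 steps counted.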